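The reacting atoms of `C[Si](C)(C)/C=C(F)/[CH:6]=[CH:3]\[CH:8]=[CH:7]/[CH3:9]>>C[Si](C)(C)/C=C(\F)[CH2:6]/[CH:3]=[CH:8]\[CH:7]=[CH2:9]` are the two ends of a five-carbon chain running from C9 to C6. C9 is a methyl carbon, and H9 is one of its three hydrogens. C6 bears one hydrogen and is bonded to a carbon that carries the fluorine; the next carbon along carries the trimethylsilyl group. Between the two ends stand C7, C8 and C3, each with one hydrogen. As drawn, H9-C6 forms and H9-C9 breaks. C3-C6 drops to a single bond and C7-C8 drops to a single bond, while C8-C3 rises to a double bond and C9-C7 rises to a double bond.

The step drawn here, read from left to right, is a [1,5]-sigmatropic hydrogen shift.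

How high is the barrier of this step? Does that number stay where it is when the kind of energy changes? What do other levels and media make of the same saddle point, and where does the step lead?

What follows is electronic energy at ωB97M-V/def2-TZVP on geometries from B3LYP-D3(BJ)/def2-SVP in the gas phase wherever nothing else is named, with each barrier counted from the reactant at its lowest located minimum. The step has a barrier of 39.9 kcal/mol in electronic energy above the reactant at its lowest located minimum at ωB97M-V/def2-TZVP//B3LYP-D3(BJ)/def2-SVP in the gas phase.

With zero-point energy included, the step has a barrier of 36.9 kcal/mol in electronic energy with zero-point energy above the reactant at its lowest located minimum at ωB97M-V/def2-TZVP//B3LYP-D3(BJ)/def2-SVP in the gas phase. Enthalpy places the step at a barrier of 36.1 kcal/mol in enthalpy above the reactant at its lowest located minimum at ωB97M-V/def2-TZVP//B3LYP-D3(BJ)/def2-SVP in the gas phase.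

The free energy of activation is the difference in Gibbs free energy between the saddle point and the reactant, the quantity that enters the rate constant of transition state theory. The harmonic treatment assigns the step a barrier of 38.2 kcal/mol in free energy (harmonic, 1 atm) above the reactant at its lowest located minimum at ωB97M-V/def2-TZVP//B3LYP-D3(BJ)/def2-SVP in the gas phase. The treatment of the low modes comes next, with a barrier of 37.9 kcal/mol in free energy (low modes after Grimme, 1 atm) above the reactant at its lowest located minimum at ωB97M-V/def2-TZVP//B3LYP-D3(BJ)/def2-SVP in the gas phase. The standard state is the last term of this series, with a barrier of 38.2 kcal/mol in free energy (harmonic, 1 M) above the reactant at its lowest located minimum at ωB97M-V/def2-TZVP//B3LYP-D3(BJ)/def2-SVP in the gas phase.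

The same geometries can also go to other levels. With the saddle point and the minima on both sides kept as optimised at B3LYP-D3(BJ)/def2-SVP, the barrier in electronic energy above the reactant at its lowest located minimum in the gas phase comes to 39.4 kcal/mol at B3LYP-D3(BJ)/def2-SVP, 39.8 kcal/mol at B3LYP-D3(BJ)/def2-TZVP, 40.0 kcal/mol at M06-2X/6-311+G(d,p), 37.3 kcal/mol at PBE0-D3(BJ)/def2-TZVP and 39.9 kcal/mol at ωB97M-V/def2-TZVP. Next, in electronic energy in the gas phase, the change from B3LYP-D3(BJ)/def2-SVP to PBE0-D3(BJ)/def2-TZVP//B3LYP-D3(BJ)/def2-SVP lowers the barrier, counted from the reactant at its lowest located minimum, by 2.1 kcal/mol.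

The medium is the last variation. Going from the gas phase to the SMD (solvation model based on density) continuum model of acetonitrile at B3LYP-D3(BJ)/def2-SVP, in electronic energy, moves the barrier, counted from the reactant at its lowest located minimum, by 0.5 kcal/mol, which counts as about the same, and going from the gas phase to the SMD (solvation model based on density) continuum model of toluene at B3LYP-D3(BJ)/def2-SVP, in electronic energy, moves the barrier, counted from the reactant at its lowest located minimum, by 0.3 kcal/mol, which counts as about the same.

The path shows a reaction energy of 3.8 kcal/mol in electronic energy between the minima at the two ends of the path at B3LYP-D3(BJ)/def2-SVP in the gas phase. The step ends with a reaction energy of 1.2 kcal/mol in electronic energy between the minima at the two ends of the path at ωB97M-V/def2-TZVP//B3LYP-D3(BJ)/def2-SVP in the gas phase.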